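A: The forecaster saw the structures, the bonds that change, the level, the medium and what was asked. It saw no number of the calculation, so every figure it offered came from the drawing alone.

B: Then let us start from the same drawing. What stood in front of it?

A: This reaction: `COC(=O)Oc1ccc(/[C:5](=[N:2]\C)[N:8]=[N+:9]=[N-:6])cc1>>COC(=O)Oc1ccc(-[c:5]2[n:2](C)[n:6][n:9][n:8]2)cc1`.

B: What do we call it?

A: As drawn, from left to right, this step is an azide-tetrazole ring closure.

B: What sits where on the left?

A: C5 carries the aryl ring, a double bond to N2 and the azide chain of N8, N9 and N6. N2 bears a methyl group, and the aryl ring bears a methyl carbonate group para to C5.

B: And on the right?

A: The product holds a five-membered ring of one carbon and four nitrogens. As drawn, one bond forms and none breaks. That bond is N2-N6.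

B: What did the forecaster think the climb would cost?

A: The forecaster argued that bending the azide was one main cost. It reasoned that the lone-pair regions of the two nitrogens had to come together against their mutual repulsion. It expected a barrier set mainly by those costs.

B: And the forming bond?

A: The forecaster expected N2-N6 at the saddle point to be clearly longer than the final ring bond. It also expected that distance to lie well inside the separation of the open form.

B: Where would that leave the transition state?

A: The forecaster pictured the ring bond as partly formed and the azide as partly bent, so it expected a transition state central between reactant and product.

B: Now the calculation. What does the path look like?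

A: The path has a single stage. The saddle point on it has a single imaginary frequency of 282i cm-1.

B: How long is the forming bond?

A: The optimised structures have N2-N6 at 1.35 Å at the product end of the path and N2-N6 at 2.20 Å at the transition state. The forecast of 2.05 Å for N2-N6 came out 0.15 Å too short, which counts as a hit.

B: How high is the climb, and what does a continuum medium do to it?

A: Energies are given in electronic energy with zero-point energy at ωB97M-V/def2-TZVP//B3LYP-D3(BJ)/def2-SVP in the gas phase, unless something else is named, and a barrier is counted from the minimum at the reactant end of the path. For the medium first: going from the gas phase to a conductor-like polarizable continuum model of acetonitrile at B3LYP-D3(BJ)/def2-SVP, in electronic energy, moves the barrier, counted from the reactant at its lowest located minimum, by 0.4 kcal/mol, which counts as about the same. A second model gives the same kind of answer: going from the gas phase to the SMD (solvation model based on density) continuum model of toluene at B3LYP-D3(BJ)/def2-SVP, in electronic energy, moves the barrier, counted from the reactant at its lowest located minimum, by 0.8 kcal/mol, which counts as about the same.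

B: And the height itself, across the levels?

A: On the geometries optimised at B3LYP-D3(BJ)/def2-SVP, the saddle point's and those of the minima on both sides, the barrier in electronic energy with zero-point energy above the minimum at the reactant end of the path in the gas phase comes to 12.5 kcal/mol at B3LYP-D3(BJ)/def2-SVP, 13.3 kcal/mol at B3LYP-D3(BJ)/def2-TZVP, 14.2 kcal/mol at M06-2X/6-31G(d), 13.0 kcal/mol at PBE0-D3(BJ)/def2-SVP and 13.5 kcal/mol at ωB97M-V/def2-TZVP. The blind forecast of 19.0 kcal/mol for the barrier in electronic energy with zero-point energy above the minimum at the reactant end of the path at ωB97M-V/def2-TZVP//B3LYP-D3(BJ)/def2-SVP in the gas phase came out 5.5 kcal/mol too high.

B: What lies at the far end of the path?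

A: For the whole step, the computed structures give a reaction energy in electronic energy with zero-point energy between the minima at the two ends of the path at ωB97M-V/def2-TZVP//B3LYP-D3(BJ)/def2-SVP in the gas phase that comes to -21.5 kcal/mol.

B: Back to the saddle point. What happens to the charges on the two nitrogens that join?

A: Charges are IAO charges and bond orders are Wiberg bond orders in the IAO basis, at B3LYP-D3(BJ)/def2-SVP. N2 carries -0.32 e on N2 at the reactant end of the path and -0.25 e on N2 at the transition state. N6 carries -0.13 e on N6 at the reactant end of the path and -0.08 e on N6 at the transition state.

B: How far have the bonds come at that point?

A: The new bond shows an N2-N6 bond order of 0.32, and N2-N6 stands at 23% of its change in bond order. The chain around it shows a C5-N8 bond order of 1.08, an N2-C5 bond order of 1.74 and an N9-N6 bond order of 2.21.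

B: Where on the path does the saddle point lie?

A: The blind forecast that the transition state would be central does not hold: the transition state is early.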